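Which bonds have to be made and broken in `C[C:3]#[N+:2][O-:5].N#CC/[N:9]=[CH:7]/c1ccccc1>>C[C:3]1=[N:2][O:5][C@@H:7](c2ccccc2)[N:9]1CC#N`, and how high is the barrier of this step?

As drawn, from left to right, this step is a 1,3-dipolar cycloaddition of a nitrile oxide to an imine.

C3-N9 and O5-C7 are the two bonds that have to be made. Nothing has to be broken outright: C3-N2 passes from the triple bond of the reactant to the double bond of the product, and N9-C7 drops to a single bond.

One reactant, `C[C:3]#[N+:2][O-:5]`, is the nitrile oxide. Its C3 bears a methyl group and is triply bonded to N2; N2 carries a formal positive charge, and O5, singly bonded to N2, carries a formal negative charge. The reacting ends of this molecule are C3 and O5, with N2 between them.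

The other reactant, `N#CC/[N:9]=[CH:7]/c1ccccc1`, is the imine, whose double bond joins N9 to C7. C7 bears a hydrogen and a phenyl group. N9 bears a cyanomethyl group, a methylene carrying the cyano group. The methyl, phenyl and cyano groups stay outside the list of changing bonds.

C3 of the nitrile oxide pairs with N9 of the imine, and O5 pairs with C7. At the saddle point the reacting atoms form a ring of five atoms.

The product, `C[C:3]1=[N:2][O:5][C@@H:7](c2ccccc2)[N:9]1CC#N`, holds one new five-membered ring, closed by the new bonds C3-N9 and O5-C7, and it carries no formal charges. C3 now bears the methyl group, N9 and a double bond to N2. C7 is a stereocentre as drawn, with hydrogen, phenyl, O5 and N9 around it.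

Electronic energies in the gas phase, barriers from the separated molecules; both levels on geometries from B3LYP-D3(BJ)/def2-SVP.

5.4 kcal/mol at B3LYP-D3(BJ)/def2-SVP, 8.5 kcal/mol at B3LYP-D3(BJ)/def2-TZVP: this step's barrier moves by +3.1 kcal/mol between the two.

Of its class 57 steps are computed alike: for them that move has a median of +3.1 kcal/mol, and eight of ten lie between +2.1 kcal/mol and +4.2 kcal/mol: this step lies inside that span.

In eight of ten or more of these steps the class's median, added to the barrier at B3LYP-D3(BJ)/def2-SVP, gave the barrier at B3LYP-D3(BJ)/def2-TZVP to within 1.1 kcal/mol: on a next step of the class computed alike allow for that much.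

For this step too the sum came within the allowance: 8.5 kcal/mol, 0.0 kcal/mol from its barrier at B3LYP-D3(BJ)/def2-TZVP; taken as it is, the barrier at B3LYP-D3(BJ)/def2-SVP misses that at B3LYP-D3(BJ)/def2-TZVP by 3.1 kcal/mol; this step is one of the 57 steps counted.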